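`Br[C:1]([CH:4]=[CH2:9])=[CH2:5].O=C[C:8](Br)=[CH2:7]`

Bonds to make and break. C9-C7 forms and C5-C8 forms, two new carbon-carbon bonds, and no bond breaks. The rest is a shift of double bonds: C9-C4 drops to a single bond, C1-C5 drops to a single bond, C7-C8 drops to a single bond, and C4-C1 rises to a double bond. The whole change as drawn: `Br[C:1]([CH:4]=[CH2:9])=[CH2:5].O=C[C:8](Br)=[CH2:7]>>O=C[C@@:8]1(Br)[CH2:5][C:1](Br)=[CH:4][CH2:9][CH2:7]1`.

Molecule one, the diene: `C=CC(=C)Br`, labelled `Br[C:1]([CH:4]=[CH2:9])=[CH2:5]`. Four carbons in a chain, in the order C5, C1, C4, C9. The two ends, C5 and C9, are bare methylene carbons. C1 is an inner carbon and carries a bromine; C4, the other inner carbon, carries one hydrogen.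

Molecule two, the alkene: `C=C(Br)C=O`, labelled `O=C[C:8](Br)=[CH2:7]`. It is an unsaturated aldehyde. C7 is a bare methylene end. C8 carries two groups, a bromine and the formyl group, and no hydrogen. So of the four carbons that gain a new bond, C8 alone bears substituents other than hydrogen, and the one other bromine sits on C1, next to C5.

At the transition state the reacting atoms form a ring of six atoms, on the endo path, with the diene s-cis.

The product is `O=C[C@]1(Br)CCC=C(Br)C1`, labelled `O=C[C@@:8]1(Br)[CH2:5][C:1](Br)=[CH:4][CH2:9][CH2:7]1`: a six-membered carbocycle with one double bond in the ring. Going round it: C8, C5, C1, C4, C9, C7, and back to C8. C1 keeps its bromine and is now a carbon of the ring double bond; C4 is the other one and keeps its hydrogen. C5, C9 and C7 are ring methylene groups. C8 holds the bromine and the formyl group, its two other neighbours being C5 and C7, which makes it a stereocentre, drawn here as one enantiomer. The two bromines end up on C1 and C8, with C5 between them.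

43 reactions that we have computed ourselves make up a card of this reaction's class: each, as drawn, a Diels-Alder reaction, each with a path that joins its two ends; all of them are computed here along the path that puts the dienophile's carbonyl, cyano or nitro group endo (under the diene, towards its two inner carbons) and places the carbon that bears it 1,3 to the diene's substituted carbon on the new ring, and pair a 2-substituted open-chain diene with a 1,1-disubstituted alkene. The level is ωB97M-V/def2-TZVP//B3LYP-D3(BJ)/def2-SVP in the gas phase, the energies are electronic, and a barrier counts from the separated molecules. Eight of ten barriers of the card lie between 14.4 kcal/mol and 19.2 kcal/mol; the median is 16.9 kcal/mol. How far such an estimate carries, the members show: left out in turn and given the median of the others, they are missed by 1.6 kcal/mol on the mean; for 63% of them the estimate lies within two kcal/mol. Made without this reaction, the estimate is 17.0 kcal/mol. Calculated, the barrier is 16.5 kcal/mol. Against the card's middle eight tenths this barrier lies inside the span. At 0.5 kcal/mol too high, the estimate's miss is smaller than the card's mean error of 1.6 kcal/mol. At the saddle point, for C9-C7 eight of ten of the card's reactions have 1.98 Å to 2.11 Å, the card estimates 2.04 Å, and the calculation gives 2.03 Å; for C5-C8 eight of ten of the card's reactions have 2.44 Å to 2.68 Å, the card estimates 2.54 Å, and the calculation gives 2.62 Å. By how far its bonds have changed, this is an early transition state.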